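What barrier and reaction energy does the step `Br[c:1]1o[cH:4][cH:3][cH:8]1.c1coc(C[CH:2]=[O:7])c1>>Br[C@@:1]12O[C@@H:4]([CH:3]=[CH:8]1)[C@H:2](Cc1ccco1)[O:7]2` have at the level of its geometry, and what do other levels give for the same saddle point?

Two bonds form, C4-C2 and C1-O7. C1 carries the bromine, C4 is the other ring carbon bonded to the ring oxygen, and C2 and O7 are the carbon and oxygen of the aldehyde group. C2-O7 drops to a single bond, C4-C3 drops to a single bond, C8-C1 drops to a single bond, and C3-C8 rises to a double bond. The furan ring of the aldehyde stays as drawn on both sides. The step drawn here, read from left to right, is a hetero-Diels-Alder reaction of a diene with a heterodienophile. At the saddle point the reacting atoms form a ring of six atoms, and the transition state is exo.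

The saddle point and the minima on both sides were optimised at B3LYP-D3(BJ)/def2-SVP in the gas phase, and every other level named here is a single point on those geometries. How high is the barrier, and on which side of zero does the reaction energy lie? What does each further level give?

Here the level is B3LYP-D3(BJ)/def2-SVP in the gas phase, energies are told in electronic energy and a barrier is measured from the separated molecules, save where something else is named. The calculation finds a barrier of 21.1 kcal/mol in electronic energy above the separated molecules at B3LYP-D3(BJ)/def2-SVP in the gas phase. Alongside it stands a reaction energy that comes to 2.6 kcal/mol in electronic energy between the separate, relaxed molecules of the two sides at B3LYP-D3(BJ)/def2-SVP in the gas phase.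

The basis set comes next, and the next level differs from the geometry's own in that alone. On those geometries the calculation yields a barrier of 19.6 kcal/mol in electronic energy above the separated molecules at B3LYP-D3(BJ)/6-31G(d)//B3LYP-D3(BJ)/def2-SVP in the gas phase. With it comes a reaction energy that comes to -0.7 kcal/mol in electronic energy between the separate, relaxed molecules of the two sides at B3LYP-D3(BJ)/6-31G(d)//B3LYP-D3(BJ)/def2-SVP in the gas phase. In electronic energy in the gas phase, the change from B3LYP-D3(BJ)/def2-SVP to B3LYP-D3(BJ)/6-31G(d)//B3LYP-D3(BJ)/def2-SVP lowers the barrier, counted from the separated molecules, by 1.5 kcal/mol.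

Now the two levels that carry no dispersion correction. The first has the basis set of the geometry's own level. On the same geometries it returns a barrier of 30.6 kcal/mol in electronic energy above the separated molecules at B3LYP/def2-SVP//B3LYP-D3(BJ)/def2-SVP in the gas phase. Beside that stands a reaction energy that comes to 9.5 kcal/mol in electronic energy between the separate, relaxed molecules of the two sides at B3LYP/def2-SVP//B3LYP-D3(BJ)/def2-SVP in the gas phase. In electronic energy in the gas phase, the change from B3LYP-D3(BJ)/def2-SVP to B3LYP/def2-SVP//B3LYP-D3(BJ)/def2-SVP raises the barrier, counted from the separated molecules, by 9.5 kcal/mol.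

The second has another basis set. The calculation arrives at a barrier of 29.0 kcal/mol in electronic energy above the separated molecules at B3LYP/6-31G(d)//B3LYP-D3(BJ)/def2-SVP in the gas phase. The two sides are separated by a reaction energy that comes to 6.3 kcal/mol in electronic energy between the separate, relaxed molecules of the two sides at B3LYP/6-31G(d)//B3LYP-D3(BJ)/def2-SVP in the gas phase. In electronic energy in the gas phase, the change from B3LYP-D3(BJ)/def2-SVP to B3LYP/6-31G(d)//B3LYP-D3(BJ)/def2-SVP raises the barrier, counted from the separated molecules, by 7.9 kcal/mol.

Two further functionals remain, one on the basis set of the geometry's own level and one on another basis set. The former delivers a barrier of 23.2 kcal/mol in electronic energy above the separated molecules at ωB97X-D/def2-SVP//B3LYP-D3(BJ)/def2-SVP in the gas phase. Its companion figure is a reaction energy that comes to -1.5 kcal/mol in electronic energy between the separate, relaxed molecules of the two sides at ωB97X-D/def2-SVP//B3LYP-D3(BJ)/def2-SVP in the gas phase. In electronic energy in the gas phase, the change from B3LYP-D3(BJ)/def2-SVP to ωB97X-D/def2-SVP//B3LYP-D3(BJ)/def2-SVP raises the barrier, counted from the separated molecules, by 2.1 kcal/mol.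

The latter delivers a barrier of 22.8 kcal/mol in electronic energy above the separated molecules at ωB97M-V/def2-TZVP//B3LYP-D3(BJ)/def2-SVP in the gas phase. Its companion figure is a reaction energy that comes to -3.1 kcal/mol in electronic energy between the separate, relaxed molecules of the two sides at ωB97M-V/def2-TZVP//B3LYP-D3(BJ)/def2-SVP in the gas phase. In electronic energy in the gas phase, the change from B3LYP-D3(BJ)/def2-SVP to ωB97M-V/def2-TZVP//B3LYP-D3(BJ)/def2-SVP raises the barrier, counted from the separated molecules, by 1.7 kcal/mol.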